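A: Take the step as drawn: `[CH:9](c1cc2ccccc2nc1Sc1ccccc1)=[O:7].[C:3]1(=[CH:1]CCCC1)[N:11]1[C@@H](CCC1)[C:5]([OH:4])=O>>c12cc([C@@H:9]([OH:7])[C@@H:1]3CCCC/[C:3]3=[N+:11]3/CCC[C@H]3[C:5](=O)[O-:4])c(Sc3ccccc3)nc1cccc2`. C9 is an aldehyde carbon bearing O7 and one hydrogen, and it sits on a ring carbon next to the carbon that bears the phenylthio group. C3 and C1 sit in the same carbon ring, joined by a double bond, and C3 carries N11. N11 belongs to a second ring, and the ring carbon beside it bears the carboxylic acid group with H4 on O4.

B: Which bonds change?

A: C9-C1 forms, O7-H4 forms and H4-O4 breaks. C3-C1 falls to a single bond, N11-C3 becomes double and O7-C9 becomes single. What happens here is an addition of a proline enamine to an aldehyde. In the product N11 is formally positive and O4 formally negative.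

B: What would a forecaster expect from these structures alone?

A: It would expect the two partners to stick together below the separate molecules. The forecaster reasoned that charge would separate in the gas phase on the climb from that bound pair. It expected the transition state close to the separated reactants and slightly above them.

B: And the product?

A: The forecaster argued that charge separation would be penalised in the gas phase. It expected close internal ion pairing to offset much of that penalty. Trading a carbon-oxygen pi bond and an enamine pi bond for a carbon-carbon sigma bond should be favourable. The forecaster concluded that the product would lie moderately below the separated molecules.

B: Now the numbers. What stands behind them?

A: Barriers start from the separated molecules, as gas-phase electronic energy, if nothing else is said. Both energies and geometries were computed with OrbMol v2, which is a neural network potential.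

B: How high is the saddle point?

A: The computation yields a 3.3 kcal/mol barrier in electronic energy above the isolated molecules. The blind forecast of 3.0 kcal/mol for the barrier in electronic energy above the separate molecules lies 0.3 kcal/mol under the calculated value. The barrier is that of one initial conformer.

B: What about other kinds of energy?

A: The treatment of low modes after Grimme places each vibration's entropy between that of a harmonic oscillator and that of a free rotor, the softer vibrations nearer the rotor, while zero-point energy and enthalpy stay harmonic. With that treatment the saddle point stands at an 18.8 kcal/mol barrier in free energy (298 K, 1 atm, low modes treated after Grimme) above the isolated molecules. Free energy in place of electronic energy raises the barrier measured from the separated molecules by 15.5 kcal/mol.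

B: And with the other zero, the partners lying together?

A: There the calculation yields a 16.2 kcal/mol barrier in electronic energy above the complex of the two partners. The electronic barrier is 12.9 kcal/mol higher from the two partners' complex than from the isolated molecules. The free-energy counterpart is a 16.7 kcal/mol barrier in free energy above the partners' complex.

B: Where does the step lead?

A: The step has a -1.7 kcal/mol reaction energy in electronic energy between the path's two minima (a count that starts at the reactant complex). The two sides have a -14.6 kcal/mol reaction energy in electronic energy between the separated, relaxed molecules of both sides. The blind guess of -9.0 kcal/mol for the reaction energy in electronic energy between the separate, relaxed molecules of both sides lies 5.6 kcal/mol over the calculated value. The potential stands in for ωB97M-V/def2-TZVPD. A fit to DFT on similar steps lowered the energy of the saddle point by three tenths of a kcal/mol. Zero-point energy is missing from the electronic energies, while a hydrogen moves in this step.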